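`[CH:9]#[N+:4][O-:3].CO/[CH:7]=[CH:8]/[N+](=O)[O-]>>CO[C@@H:7]1[CH:9]=[N:4][O:3][C@H:8]1[N+](=O)[O-]`

`[CH:9]#[N+:4][O-:3].CC/[CH:7]=[CH:8]/[N+](=O)[O-]>>CC[C@H:7]1[CH:9]=[N:4][O:3][C@@H:8]1[N+](=O)[O-]`

The two reactions drawn here belong to one class: read from left to right, each is a 1,3-dipolar cycloaddition of a nitrile oxide to an alkene.

The single change between the two structures is the group on C7 of the alkene: the methoxy member carries a methoxy group there, joined through its oxygen, and the ethyl member carries an ethyl group, joined through its methylene carbon. The nitrile oxide is the same in both reactions: C9, bearing one hydrogen, is triply bonded to N4, and N4 is bonded to O3, with a positive formal charge on N4 and a negative one on O3. The alkene has a C7-C8 double bond, with a nitro group on C8, drawn trans to the group on C7. In both reactions two new bonds form, C9-C7 and O3-C8. The C7-C8 double bond drops to a single bond, the triple bond C9-N4 appears as a double bond in the product, and no bond is drawn as breaking. The changed group thus sits directly on a reacting atom, C7, which receives the new bond C9-C7. Each product contains a five-membered ring running through C7, C9, N4, O3 and C8, and C7 and C8 are stereocentres as drawn.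

The barriers are told in electronic energy, all of them at B3LYP-D3(BJ)/def2-SVP; which barrier is the lower is said only for gaps over 1.0 kcal/mol; for either member a barrier is the height above the separated molecules; the geometries come from the gas phase for both media.

In the gas phase one finds a barrier of 15.1 kcal/mol for the methoxy member and of 10.2 kcal/mol for the ethyl member, a gap of 4.9 kcal/mol with the ethyl member as the lower.

In a conductor-like polarizable continuum model of acetonitrile, the methoxy member has a barrier of 17.1 kcal/mol and the ethyl member one of 11.0 kcal/mol; the gap is 6.1 kcal/mol, and the lower barrier is the ethyl member's.

The change from the gas phase to the conductor-like model of acetonitrile moves the methoxy member's barrier by +2.0 kcal/mol and the ethyl member's by +0.8 kcal/mol: the gap (the ethyl member's barrier less the methoxy member's) goes from -4.9 kcal/mol to -6.1 kcal/mol and so moves by 1.2 kcal/mol.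

Taking the counted pairs of the class together, 781 pairs of 884 reactions, a gap moves by 0.3 kcal/mol in the median where a barrier moves by 1.6 kcal/mol (sizes alone), and by 0.7 kcal/mol or less in eight pairs of ten; of the 445 pairs whose gap is called in the gas phase, the order is kept in the conductor-like model of acetonitrile by 388, turned round by 1 and too close to call for 56; this pair is one of those counted.

As for a further pair of this class, the estimate of the gap in the conductor-like model of acetonitrile is the gap in the gas phase, to within 0.7 kcal/mol in eight cases of ten; the barriers themselves move at least twice as far: 1.6 kcal/mol in the median against 0.3 kcal/mol; how true the continuum model is lies outside these numbers.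

This pair's own move of the gap, 1.2 kcal/mol, lies beyond the 0.7 kcal/mol of eight in ten; and the order stands: the lower barrier is the ethyl member's in the gas phase and in the conductor-like model of acetonitrile.

How often such an estimate holds was counted on some computed cases of the class; for further cases it may hold less often.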